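Which bonds change in the step `C[C:3](=[O:8])[SiH2:5]c1ccc([N+](=O)[O-])cc1>>C[C:3][O:8][SiH2:5]c1ccc([N+](=O)[O-])cc1`, and what barrier does it have?

The bonds to be made and broken are these: Si5-O8 forms, Si5-C3 breaks, and C3-O8 drops to a single bond. The step drawn here, read from left to right, is a 1,2-shift of silicon from carbon to oxygen in an acylsilane.

In the reactant, C3 is a carbonyl carbon with three partners: O8 through the double bond, a methyl group and Si5. O8 is bonded to C3 alone. Si5 bears two hydrogens and a six-membered benzene ring, and the ring has a nitro group on the carbon opposite the one bonded to silicon. The nitro nitrogen has a formal positive charge and one of its oxygens a formal negative one. In the product, O8 bridges C3 and Si5. C3 has two bonds as drawn, to the methyl carbon and to O8, and it bears no hydrogen, which makes it a carbene carbon. Reactant and product are isomers, and each is neutral overall.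

All barriers rest on electronic energies from B3LYP-D3(BJ)/def2-SVP; no structure was relaxed in a solvent model: each such model acts on the gas-phase geometries as they are; a barrier is counted from the reactant at its lowest located minimum. This step has a barrier of 34.8 kcal/mol in the gas phase and one of 36.0 kcal/mol in a conductor-like polarizable continuum model of acetonitrile; the shift with the change of medium is +1.2 kcal/mol. With 105 steps of this class counted, the barrier shifts by a median of +1.0 kcal/mol, in eight of ten steps by +0.2 kcal/mol to +1.7 kcal/mol; this step belongs to those counted and lies within that span. Turning to a further step of this class, to get the barrier in the conductor-like model of acetonitrile, add 1.0 kcal/mol to the one in the gas phase, the margin being 0.8 kcal/mol, the span's greatest distance from the median; what the margin covers is the shift's spread among the counted steps, not a model's error; more than half of the median shift is margin here (0.8 kcal/mol of 1.0 kcal/mol): the direction carries to a further step, the size much less so. Taking this step as the case, 34.8 kcal/mol plus 1.0 kcal/mol is 35.8 kcal/mol, while the conductor-like model of acetonitrile gives 36.0 kcal/mol, so that 0.2 kcal/mol lies between the two, inside the margin; the barrier in the gas phase, left as it is, lies 1.2 kcal/mol from the value computed in the conductor-like model of acetonitrile. With the geometries unchanged, a better level, ωB97M-V/def2-TZVP, gives this step a gas-phase barrier of 26.9 kcal/mol.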